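`C[C:9]([CH3:7])=[CH:2]/[C:1](C)=[N:8]/c1cccc(C#N)c1>>C[C:9](=[CH2:7])/[CH:2]=[C:1](/C)[NH:8]c1cccc(C#N)c1`

`CCC/[N:8]=[C:1](\C)[CH:2]=[C:9](C)[CH3:7]>>CCC[NH:8]/[C:1](C)=[CH:2]\[C:9](C)=[CH2:7]`

Read from left to right, both reactions drawn here are of one class: each is a [1,5] sigmatropic shift of hydrogen from a methyl group, cis to the imine carbon and facing the lone pair of nitrogen, to the nitrogen of a 1-azadiene, giving a dienamine.

The single change between the two structures is the group on N8: the 3-cyanophenyl member carries a benzene ring with a cyano group in the meta position, and the propyl member carries a straight chain of three carbons. Everything else in the two molecules is the same.

Take the shared skeleton. N8 is double-bonded to C1, C1 bears a methyl group and is joined to C2, and C2 is double-bonded to C9, which carries two methyl groups. One of those two methyls, C7, gives up the hydrogen H7.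

In both reactions, H7-N8 forms and H7-C7 breaks. Along the chain, C7-C9 rises to a double bond, C9-C2 drops to a single bond, C2-C1 rises to a double bond and C1-N8 drops to a single bond.

The changed group sits directly on N8, the atom that gains the new bond to H7. In the 3-cyanophenyl member the cyano group stands out on the ring, apart from the reacting atoms. No bond inside the benzene ring or the propyl chain is drawn differently on the two sides.

The products are dienamines: N8 bears the former H7 beside its group, and C7 is a methylene end.

At 1.0 kcal/mol or less a gap counts as too close to call; the geometries come from B3LYP-D3(BJ)/def2-SVP for both kinds of energy, the harmonic frequencies from the same level; the numbers compared are barriers at B3LYP-D3(BJ)/def2-SVP in the gas phase; for either member a barrier is the height above the reactant at its lowest located minimum; for the free energies every molecule counts as an ideal gas at 1 atm and 298.15 K.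

For the 3-cyanophenyl member the barrier in electronic energy is 25.2 kcal/mol, for the propyl member it is 23.6 kcal/mol: the two lie 1.6 kcal/mol apart, and the propyl member has the lower barrier.

In free energy one finds a barrier of 23.6 kcal/mol for the 3-cyanophenyl member and of 22.3 kcal/mol for the propyl member; between the two lies a gap of 1.3 kcal/mol, the propyl member being the lower.

The barriers move by -1.6 kcal/mol for the 3-cyanophenyl member and by -1.3 kcal/mol for the propyl member between electronic energy and free energy: the gap (the propyl member's barrier less the 3-cyanophenyl member's) goes from -1.6 kcal/mol to -1.3 kcal/mol and so moves by 0.3 kcal/mol.

Over 188 counted pairs, made of 146 reactions of this class, by size, the median move is 1.9 kcal/mol for a barrier and 0.3 kcal/mol for a gap, and eight gaps of ten move by 0.7 kcal/mol or less; the order that is called in electronic energy, in 106 pairs, stands in free energy in 91, is turned round in none and is too close to call in 15; the class's count takes in this pair too.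

Where a further pair of the class comes in, the estimate of the gap in free energy is the gap in electronic energy, to within 0.7 kcal/mol in eight cases of ten; a barrier by itself moves by 1.9 kcal/mol in the median, at least twice as far as a gap (0.3 kcal/mol); these numbers leave aside how near the harmonic treatment comes to the truth.

The gap of this pair moves by 0.3 kcal/mol, which lies within the 0.7 kcal/mol that covers eight cases of ten; the order of the two holds, with the propyl member the lower in electronic energy as in free energy.

How often such an estimate holds was counted on some computed cases of the class; for further cases it may hold less often.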